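The bonds to track carry their labels in the drawn reaction: `O=[C:7]=[CH:9]Br.C[Si](C)(C)CC[CH:6]=[O:2]>>C[Si](C)(C)CC[C@H:6]1[C@H:9](Br)[C:7](=O)[O:2]1`. The step drawn here, read from left to right, is a [2+2] cycloaddition of a ketene with a carbonyl compound to a beta-lactone. Two bonds form: C9-C6 and C7-O2. C9-C7 drops to a single bond, and C6-O2 drops to a single bond as well. Nothing leaves: all the atoms of both molecules stand in the one product.

In the ketene `O=[C:7]=[CH:9]Br`, C7 is the central carbon of the two cumulated double bonds. It is double-bonded to C9 on one side and to its terminal oxygen on the other, and it carries no hydrogen. C9 bears one bromine and one hydrogen. The partner `C[Si](C)(C)CC[CH:6]=[O:2]` is an aldehyde. C6 is its carbonyl carbon, double-bonded to O2, and it bears one hydrogen and a chain of two methylene carbons that ends at the silicon of a trimethylsilyl group. Both molecules are neutral, with no formal charge on any atom.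

So C9-C6 joins the bromine-bearing carbon of the ketene to the aldehyde carbon, and C7-O2 joins the central ketene carbon to the aldehyde oxygen. New in the product is a four-membered ring of O2, C7, C9 and C6. C7 is now the carbonyl carbon of that ring, with its terminal oxygen still double-bonded to it. C9 bears the bromine and a hydrogen, C6 bears a hydrogen and the silyl chain, and both are drawn as stereocentres with a defined configuration.

Counted from the separated molecules: electronic energies, gas phase, geometries from B3LYP-D3(BJ)/def2-SVP throughout. Between B3LYP-D3(BJ)/def2-SVP and B3LYP-D3(BJ)/def2-TZVP this step's barrier moves by +2.3 kcal/mol: from 12.5 kcal/mol to 14.8 kcal/mol. Among the 357 steps of its class computed alike the median move is +3.0 kcal/mol; between +2.2 kcal/mol and +4.1 kcal/mol lie eight of ten: this step lies inside that span. Add the class's median to a barrier at B3LYP-D3(BJ)/def2-SVP: in eight of ten or more of these steps the sum lay within 1.1 kcal/mol of the barrier at B3LYP-D3(BJ)/def2-TZVP; on a next step of the class allow for as much. On this step itself 12.5 kcal/mol with the median added gives 15.5 kcal/mol, 0.7 kcal/mol from the 14.8 kcal/mol at B3LYP-D3(BJ)/def2-TZVP: within that allowance.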